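`Cl/[CH:2]=[CH:1]\[CH:8]=[CH2:6].O=C1C=CC(=O)[CH:7]=[C:3]1Br`

Notes to self on what "the barrier" means for this cycloaddition. Bonds to track: C6-C7 forms and C2-C3 forms. Within the diene, C6-C8 drops to a single bond and C1-C2 drops to a single bond, while C8-C1 rises to a double bond. On the quinone side, C7-C3 drops to a single bond. The diene is `Cl/[CH:2]=[CH:1]\[CH:8]=[CH2:6]`, with chlorine on C2. Its partner is `O=C1C=CC(=O)[CH:7]=[C:3]1Br`, with bromine on C3. The product `O=C1C=CC(=O)[C@@H:7]2[CH2:6][CH:8]=[CH:1][C@H:2](Cl)[C@:3]12Br` therefore carries the two halogens on neighbouring carbons, C2 and C3. At the saddle point the reacting atoms form a ring of six atoms, and the approach is exo.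

Open questions: how high is the saddle point? And which number do I quote, given that one saddle point has several kinds of energy?

Convention before anything else: barriers are counted from the separated molecules; unless something else is named they are given in electronic energy, in the gas phase, at ωB97M-V/def2-TZVP//B3LYP-D3(BJ)/def2-SVP. In that convention the computed result is a barrier in electronic energy above the separated molecules at ωB97M-V/def2-TZVP//B3LYP-D3(BJ)/def2-SVP in the gas phase that comes to 23.6 kcal/mol.

Now walk through the kinds of energy one at a time. For the vibrational ground level, going from electronic energy to electronic energy with zero-point energy at B3LYP-D3(BJ)/def2-SVP in the gas phase raises the barrier, counted from the separated molecules, by 1.3 kcal/mol. With the thermal terms included, going from electronic energy to enthalpy at B3LYP-D3(BJ)/def2-SVP in the gas phase moves the barrier, counted from the separated molecules, by 0.7 kcal/mol, which counts as about the same. Next comes the free energy, where going from electronic energy to free energy (harmonic, 1 atm) at B3LYP-D3(BJ)/def2-SVP in the gas phase raises the barrier, counted from the separated molecules, by 15.4 kcal/mol. As an absolute value for my own reference, the calculation yields a barrier in free energy (harmonic, 1 atm) above the separated molecules at ωB97M-V/def2-TZVP//B3LYP-D3(BJ)/def2-SVP in the gas phase that comes to 39.0 kcal/mol.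

What about the soft vibrations? The treatment after Grimme places each vibration's entropy between that of a harmonic oscillator and that of a free rotor, leaning toward the rotor the softer the vibration is, while zero-point energy and enthalpy stay harmonic. With this treatment, going from electronic energy to free energy (low modes after Grimme, 1 atm) at B3LYP-D3(BJ)/def2-SVP in the gas phase raises the barrier, counted from the separated molecules, by 15.9 kcal/mol.

Remaining item: the standard state. With harmonic entropies, going from electronic energy to free energy (harmonic, 1 M) at B3LYP-D3(BJ)/def2-SVP in the gas phase raises the barrier, counted from the separated molecules, by 13.5 kcal/mol. With both changes applied, the value I will quote is a barrier in free energy (low modes after Grimme, 1 M) above the separated molecules at ωB97M-V/def2-TZVP//B3LYP-D3(BJ)/def2-SVP in the gas phase that comes to 37.6 kcal/mol.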